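What has to be made and broken in `C[C:3](=O)[O:6]/[C:5](C)=[N:8]/C1OCCO1>>C[C:3](=O)[N:8](C1OCCO1)[C:5](C)=[O:6]`, and what stands on each side?

N8-C3 has to form and O6-C3 has to break. As drawn, from left to right, this step is a Mumm rearrangement. On the left stands an open chain in which O6 links two carbons. C3 is the carbonyl carbon of an acetyl group: it carries a methyl group and a doubly bonded oxygen, and O6 is its third partner. C5 carries a methyl group of its own, O6 and a double bond to N8. N8 has two partners on this side, C5 and a carbon that belongs to a ring. That ring is saturated and has five atoms, two of them oxygen, and its carbon of attachment stands between the two oxygens. On the right stands an imide: N8 has three partners, namely C3, C5 and that ring carbon. C3 passes from O6 to N8. C5-O6 rises to a double bond, which makes C5 the carbonyl carbon of a second acetyl group, and C5-N8 drops to a single bond. O6 ends as a carbonyl oxygen with C5 as its only partner.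

The energies are electronic, in the gas phase; both levels are run on one set of geometries, from B3LYP-D3(BJ)/def2-SVP; a reaction energy is the difference between the reactant and the product, each at its lowest located minimum. This step's reaction energy is -16.4 kcal/mol at B3LYP-D3(BJ)/def2-SVP and -12.9 kcal/mol at B3LYP-D3(BJ)/def2-TZVP, a shift of +3.5 kcal/mol. In this class, with 147 steps counted, the shift has a median of +2.1 kcal/mol, eight of ten from +1.2 kcal/mol to +2.8 kcal/mol; this step is among those counted and lies over that span. Given a further step of the class, its reaction energy at B3LYP-D3(BJ)/def2-SVP plus 2.1 kcal/mol stands for the one at B3LYP-D3(BJ)/def2-TZVP, with a margin of 0.9 kcal/mol (how far the span above reaches from its median); it is the shift's spread that the margin measures: how near either level comes to the true value is another matter. This step by the rule: -16.4 kcal/mol plus 2.1 kcal/mol comes to -14.3 kcal/mol; the calculation at B3LYP-D3(BJ)/def2-TZVP has -12.9 kcal/mol, a gap of 1.4 kcal/mol, outside the margin.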